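`CC(C)C[N+:3]([BH3-:1])=[CH2:6]`

In the reactant, N3 carries three groups: an isobutyl chain attached through its methylene carbon, a boron atom B1 with three hydrogens, one of them named H1, and a methylene end C6 joined to N3 by a double bond. N3 bears a formal positive charge and B1 a formal negative one. B1 and C6 are both bonded to N3, which stands between them. The step is drawn as `CC(C)C[N+:3]([BH3-:1])=[CH2:6]>>CC(C)C[N:3]([BH2:1])[CH3:6]`. Reading across the arrow, H1 has gone from B1 to C6: H1-C6 forms, B1-H1 breaks, and C6-N3 drops to a single bond. On the right, C6 is a methyl carbon on N3, B1 keeps two hydrogens, and neither N3 nor B1 bears a formal charge. The isobutyl chain stays as drawn. The step drawn here, read from left to right, is a hydride shift from boron to carbon in the Lewis adduct of a borane and an imine. The step starts from the Lewis adduct of the borane and the imine, and the B-N bond stays; the saddle point and the path are computed here for that adduct alone, in the gas phase.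

The saddle point and the minima on both sides were optimised at B3LYP-D3(BJ)/def2-SVP, the geometry's own level. The other two levels, B3LYP/def2-SVP and M06-2X/def2-TZVP, are single points on those geometries. How high is the saddle point that carries H1 across to C6? How far does that number differ from level to level? And where does the product lie against the reactant at each of them? What follows is electronic energy at B3LYP-D3(BJ)/def2-SVP in the gas phase, with each barrier counted from the reactant at its lowest located minimum, wherever nothing else is named.

The shifts come first. For the level that shares its basis set with the geometry's own, with B3LYP-D3(BJ)/def2-SVP as the reference, B3LYP/def2-SVP//B3LYP-D3(BJ)/def2-SVP moves the barrier, counted from the reactant at its lowest located minimum, by no more than 0.8 kcal/mol, in electronic energy in the gas phase: the two values count as about the same. Then comes the level whose name differs in both parts: with B3LYP-D3(BJ)/def2-SVP as the reference, M06-2X/def2-TZVP//B3LYP-D3(BJ)/def2-SVP moves the barrier, counted from the reactant at its lowest located minimum, by no more than 0.6 kcal/mol, in electronic energy in the gas phase: the two values count as about the same.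

Now for the heights themselves. Keeping the structures of the saddle point and of the minima on both sides as B3LYP-D3(BJ)/def2-SVP gave them, the barrier in electronic energy above the reactant at its lowest located minimum in the gas phase is 30.2 kcal/mol at B3LYP-D3(BJ)/def2-SVP, 29.4 kcal/mol at B3LYP/def2-SVP and 29.6 kcal/mol at M06-2X/def2-TZVP.

The other end of the path is the product with its methyl carbon C6. The calculation finds a -29.5 kcal/mol reaction energy between the reactant and the product, each at its lowest located minimum, in electronic energy at B3LYP-D3(BJ)/def2-SVP in the gas phase. The first single point gives a -29.9 kcal/mol reaction energy between the reactant and the product, each at its lowest located minimum, in electronic energy at B3LYP/def2-SVP//B3LYP-D3(BJ)/def2-SVP in the gas phase. The second single point comes to a -29.9 kcal/mol reaction energy between the reactant and the product, each at its lowest located minimum, in electronic energy at M06-2X/def2-TZVP//B3LYP-D3(BJ)/def2-SVP in the gas phase.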